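When `Clc1cccc(/[CH:1]=[S+:6]/[O-:3])c1` meets `FC(F)(F)[C:2]#[CH:9]`, which alkyne carbon ends up bonded to oxygen?

In the chlorophenyl-bearing molecule, C1 carries a hydrogen and the aryl ring and is double-bonded to S6, and S6 carries O3. The drawing puts a positive formal charge on S6 and a negative one on O3. The alkyne has two different ends: C2 bears the trifluoromethyl group and C9 bears a hydrogen. The alkyne can be taken up at C1 and at O3, and there are two ways to pair its ends with these atoms.

One pairing is the substituted carbon at oxygen path, `Clc1cccc(/[CH:1]=[S+:6]/[O-:3])c1.FC(F)(F)[C:2]#[CH:9]>>FC(F)(F)[C:2]1=[CH:9][C@H:1](c2cccc(Cl)c2)[S:6][O:3]1`. Here C1-C9 and O3-C2 form, and C2, with its trifluoromethyl group, ends up on oxygen. The other pairing is the substituted carbon at carbon path, `Clc1cccc(/[CH:1]=[S+:6]/[O-:3])c1.FC(F)(F)[C:2]#[CH:9]>>FC(F)(F)[C:2]1=[CH:9][O:3][S:6][C@@H:1]1c1cccc(Cl)c1`. Here C1-C2 and O3-C9 form, and C2 ends up on the aryl-bearing carbon, while C9 and its hydrogen end up on oxygen. In each product a ring of five atoms closes, holding C1, S6, O3 and both alkyne carbons. C1-S6 drops to a single bond, and the alkyne triple bond appears as a double bond in the ring. How far have the new bonds come at each transition state, how high is each barrier, and what sets the two transition states apart?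

Take the route that joins C1 to C9. The reacting atoms form a ring of five atoms at its saddle point. How long are the two forming contacts there? The optimised structure has 2.24 Å for C1-C9 and 2.10 Å for O3-C2 at the transition state of the substituted carbon at oxygen path.

How much of the bonding is in place at those distances? By bond order is meant the Wiberg bond order in the IAO basis, at B3LYP-D3(BJ)/def2-SVP. C1-C9 has made 31% of its change in bond order at the transition state of the substituted carbon at oxygen path, and O3-C2 has made 27% of its change in bond order.

Now the route that joins C1 to C2, where the reacting atoms again form a ring of five atoms at the saddle point. What are the two contacts here, one between carbons and one between oxygen and carbon? The calculation has 2.34 Å for C1-C2 and 2.02 Å for O3-C9 at the transition state of the substituted carbon at carbon path.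

And the bond orders on this route? C1-C2 has made 26% of its change in bond order, and O3-C9 has made 30% of its change in bond order.

With both saddle points described, how high does each stand? Barriers are counted from the separated molecules; unless something else is named they are given in electronic energy, in the gas phase, at ωB97M-V/def2-TZVP//B3LYP-D3(BJ)/def2-SVP. Both routes start from the one pair of molecules, and their barriers can be set side by side. In the calculation, from the substituted carbon at oxygen path to the substituted carbon at carbon path the barrier in electronic energy above the separated molecules at ωB97M-V/def2-TZVP//B3LYP-D3(BJ)/def2-SVP in the gas phase goes down by 2.5 kcal/mol, from 17.1 kcal/mol to 14.6 kcal/mol.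

Which route does that gap point to? The substituted carbon at carbon path is favoured over the substituted carbon at oxygen path, of the paths computed.

Where do the two saddle points lie between the starting molecules and the rings? The transition state is early in both paths.

On the route through C1-C2, does one new bond stand in front of the other? O3-C9 and C1-C2 are about equally far along at the transition state of the substituted carbon at carbon path.

The two rings differ as drawn in how the alkyne carbons are placed. `FC(F)(F)[C:2]1=[CH:9][C@H:1](c2cccc(Cl)c2)[S:6][O:3]1` has C2 bonded to O3 and C9 bonded to C1, and `FC(F)(F)[C:2]1=[CH:9][O:3][S:6][C@@H:1]1c1cccc(Cl)c1` has C2 bonded to C1 and C9 bonded to O3. How do these two products stand against the starting molecules? The reaction energy in electronic energy between the separate, relaxed molecules of the two sides at ωB97M-V/def2-TZVP//B3LYP-D3(BJ)/def2-SVP in the gas phase on the substituted carbon at carbon path, -59.7 kcal/mol, is lower than that on the substituted carbon at oxygen path, -56.4 kcal/mol.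

And the barriers from the method behind the geometries? The barrier in electronic energy above the separated molecules at B3LYP-D3(BJ)/def2-SVP in the gas phase on the substituted carbon at oxygen path, 8.3 kcal/mol, is higher than that on the substituted carbon at carbon path, 4.5 kcal/mol.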